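The question is which end of `COC(=O)N=[N+]=[N-]` bonds to which alkene carbon of `C/C=C/C=O`, and what barrier each of the two orientations has.

In `COC(=O)[N:4]=[N+:6]=[N-:2]` the ester group sits on N4, N6 is the central nitrogen, and N2 is the terminal nitrogen with no substituent. In `C/[CH:3]=[CH:5]/C=O` C3 carries the methyl group and C5 carries the formyl group. N4 and N2 are the two ends that can bond, C3 and C5 are the two carbons that can receive them, and two bonds form in either orientation. The formyl-bearing carbon at terminal nitrogen path is drawn as `COC(=O)[N:4]=[N+:6]=[N-:2].C/[CH:3]=[CH:5]/C=O>>COC(=O)[N:4]1[N:6]=[N:2][C@@H:5](C=O)[C@@H:3]1C`: N4-C3 and N2-C5 form, and C5 with its formyl group ends up bonded to N2. The formyl-bearing carbon at substituted nitrogen path is drawn as `COC(=O)[N:4]=[N+:6]=[N-:2].C/[CH:3]=[CH:5]/C=O>>COC(=O)[N:4]1[N:6]=[N:2][C@H:3](C)[C@H:5]1C=O`: N4-C5 and N2-C3 form, and C5 ends up bonded to the ester-bearing N4. Each product, `COC(=O)[N:4]1[N:6]=[N:2][C@@H:5](C=O)[C@@H:3]1C` on the one side and `COC(=O)[N:4]1[N:6]=[N:2][C@H:3](C)[C@H:5]1C=O` on the other, has a ring of five atoms: N4, N6, N2, C3 and C5. On both sides C3-C5 drops to a single bond, and N4-N6 drops to a single bond.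

The forecaster reasoned that the formyl group would pull density out of the alkene and would leave C3 as the electrophilic site. It reasoned, mistakenly, that the ester on N4 would leave N2 as the end still acting as the nucleophile; in an azide the nucleophilic end is the substituted nitrogen, here N4. The forecaster expected that N2 would pair with C3 and N4 with C5. The forecaster expected that the formyl-bearing carbon at substituted nitrogen path would have the lower barrier. The forecaster judged that the ester would reduce the donor character of the azide and would narrow the margin between the two paths.

Unless something else is named, barriers are counted from the separated molecules and given in electronic energy, in the gas phase, at ωB97M-V/def2-TZVP//B3LYP-D3(BJ)/def2-SVP. On the order of the two barriers, the blind forecast that the formyl-bearing carbon at substituted nitrogen path would have the lower barrier does not hold: the barrier in electronic energy above the separated molecules at ωB97M-V/def2-TZVP//B3LYP-D3(BJ)/def2-SVP in the gas phase on the formyl-bearing carbon at substituted nitrogen path, 23.4 kcal/mol, is higher than that on the formyl-bearing carbon at terminal nitrogen path, 19.6 kcal/mol. The blind forecast of 1.5 kcal/mol for the gap by which the formyl-bearing carbon at substituted nitrogen path would lie below the other, both barriers taken in electronic energy above the separated molecules at ωB97M-V/def2-TZVP//B3LYP-D3(BJ)/def2-SVP in the gas phase, came out 5.3 kcal/mol too large.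

Set side by side, the barrier in electronic energy above the separated molecules at ωB97M-V/def2-TZVP//B3LYP-D3(BJ)/def2-SVP in the gas phase of the formyl-bearing carbon at substituted nitrogen path lies 3.8 kcal/mol above that of the formyl-bearing carbon at terminal nitrogen path. The formyl-bearing carbon at terminal nitrogen path is favoured over the formyl-bearing carbon at substituted nitrogen path, of the paths computed.

What do the two transition states look like? The reacting atoms form a ring of five atoms in each, and each is s-cis at the formyl group. By bond order is meant the Wiberg bond order in the IAO basis, by charge the IAO charge, at B3LYP-D3(BJ)/def2-SVP. The transition state is early in both paths. Bond by bond, N4-C3 has covered 37% of the way to its product bond order at the transition state of the formyl-bearing carbon at terminal nitrogen path, and N2-C5 has covered 30% of the way to its product bond order. For the other orientation, N4-C5 has covered 31% of the way to its product bond order at the transition state of the formyl-bearing carbon at substituted nitrogen path, and N2-C3 has covered 42% of the way to its product bond order.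

The alkene carbons carry charge as well: the calculation has -0.01 e on C3 at the transition state of the formyl-bearing carbon at terminal nitrogen path and -0.23 e on C5. The other orientation shows -0.09 e on C3 at the transition state of the formyl-bearing carbon at substituted nitrogen path and -0.14 e on C5. For the two ends of the nitrogen chain, the two paths are about the same in the charge on N4 and the charge on N2, all at the transition state.

What of the two products? The reaction energy in electronic energy between the separate, relaxed molecules of the two sides at ωB97M-V/def2-TZVP//B3LYP-D3(BJ)/def2-SVP in the gas phase on the formyl-bearing carbon at terminal nitrogen path, -27.0 kcal/mol, and that on the formyl-bearing carbon at substituted nitrogen path, -27.1 kcal/mol, are about the same.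

How far does the gap hang on the level of theory? The barrier in electronic energy above the separated molecules at B3LYP-D3(BJ)/def2-SVP in the gas phase on the formyl-bearing carbon at substituted nitrogen path, 15.9 kcal/mol, is higher than that on the formyl-bearing carbon at terminal nitrogen path, 12.2 kcal/mol.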